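Bonds to make and break in `CC(C)[C@@H:1]1[C:6](=O)[CH:3]=[C:2]1Cl>>CC(C)/[CH:1]=[C:2](\Cl)[CH:3]=[C:6]=O`: C6-C1 has to break, and no bond has to form between atoms that start unbonded. The step drawn here, read from left to right, is an electrocyclic ring opening of a cyclobutenone to a vinylketene. My notes on the reactant: it is a four-membered ring made only of carbon atoms, with C1 joined to C6 and C2, and C3 joined to C6 and C2. C6 is the ketone carbon and carries its oxygen by a double bond. C3 and C2 share the ring double bond. C3 bears one hydrogen and C2 bears the chlorine. C1 is the stereocentre of the reactant and carries one hydrogen and the isopropyl group. All four ring atoms take part, while the oxygen, the chlorine and the isopropyl group stay on the atoms they start on. Now the changes, read straight off the two drawings. C6-C1 is lost, and the ring with it. C3-C2 drops to a single bond. C6-C3 rises to a double bond. C2-C1 rises to a double bond. The product is an open chain running C1, C2, C3, C6. New in it is the ketene end, where C6 now bears two double bonds, one to its oxygen and one to C3. Also new is the double bond C2-C1, on which C1 bears the isopropyl group and C2 the chlorine, both drawn on the same side. C1 is no longer a stereocentre. Barriers from the minimum at the reactant end of the path, in electronic energy, in the gas phase, on geometries optimised at B3LYP-D3(BJ)/def2-SVP. At M06-2X/def2-TZVP this step's barrier is 25.6 kcal/mol, at ωB97M-V/def2-TZVP 26.4 kcal/mol: a move by +0.8 kcal/mol. Over 95 steps of the class, computed alike, that change has a median of +1.0 kcal/mol; its middle eight tenths run from +0.6 kcal/mol to +1.5 kcal/mol: this step lies inside that span. Add the class's median to a barrier at M06-2X/def2-TZVP: in eight of ten or more of these steps the sum lay within 0.5 kcal/mol of the barrier at ωB97M-V/def2-TZVP; on a next step of the class allow for as much. This step's own sum, 26.6 kcal/mol, misses its barrier at ωB97M-V/def2-TZVP by 0.2 kcal/mol: within the allowance; taken as it is, the barrier at M06-2X/def2-TZVP misses that at ωB97M-V/def2-TZVP by 0.8 kcal/mol; this step is one of the 95 steps counted.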